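Read as drawn, `C=C[C:9](C)=[C:1]=O.C1C[CH:7]=[CH:8]O1>>C=C[C@:9]1(C)[C:1](=O)[C@H:7]2CCO[C@@H:8]12` places a methyl group and a vinyl group on C9, the outer carbon of the ketene, while C1, its central carbon, bears the oxygen atom and no other substituent. The step drawn here, read from left to right, is a [2+2] cycloaddition of a ketene with an alkene to a cyclobutanone.

The ketene is `C=C[C:9](C)=[C:1]=O`. C9 is joined to C1 by a double bond, and C1 is joined to oxygen by a second double bond, with C1 as the carbon that the two share. C9 carries no hydrogen. The vinyl group is attached directly to C9 and stands unchanged in the product. The alkene is `[CH:7]1=[CH:8]OCC1`, a five-membered ring of four carbon atoms and one oxygen atom. Its double bond joins C7 and C8, and each of these two carbons bears one hydrogen. C8 is bonded directly to the ring oxygen. C7 is bonded to a ring methylene group, and a second methylene group links that carbon to the oxygen.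

Two bonds form, each joining one reactant to the other: C9-C8 and C1-C7. The disubstituted ketene carbon C9 is thus paired with the alkene carbon that bears the ring oxygen, and the central ketene carbon C1 is paired with C7. C9-C1 drops to a single bond, and C7-C8 drops to a single bond. The carbon-oxygen double bond on C1 remains as drawn.

The product, `C=C[C@:9]1(C)[C:1](=O)[C@H:7]2CCO[C@H:8]21`, holds a new four-membered ring of C9, C1, C7 and C8, fused to the five-membered ring along C7-C8. C1 is now a ketone carbon, C9 bears its methyl and vinyl groups and four bonds to carbon, and C7 and C8 each keep one hydrogen.

Gas phase, electronic energies, barriers from the separated molecules; the geometries come from B3LYP-D3(BJ)/def2-SVP. From B3LYP-D3(BJ)/def2-SVP to B3LYP-D3(BJ)/def2-TZVP this step's barrier goes from 4.9 kcal/mol to 8.1 kcal/mol: by +3.2 kcal/mol. The class's own record, 86 steps computed alike: a median move of +2.9 kcal/mol, eight of ten from +2.0 kcal/mol to +4.0 kcal/mol: this step lies inside that span. In eight of ten or more of these steps the class's median, added to the barrier at B3LYP-D3(BJ)/def2-SVP, gave the barrier at B3LYP-D3(BJ)/def2-TZVP to within 1.1 kcal/mol: on a next step of the class computed alike allow for that much. On this step itself 4.9 kcal/mol with the median added gives 7.8 kcal/mol, 0.3 kcal/mol from the 8.1 kcal/mol at B3LYP-D3(BJ)/def2-TZVP: within that allowance.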